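Student: In `O=[CH:8]C(O)(O)O.C[CH:1]=[CH2:4]>>C[CH2:1][CH2:4][C:8](=O)C(O)(O)O`, which bonds have to change, and how high is the barrier of this step?

Tutor: Take the bonds by their labels: C4-C8 and C1-H8 have to be made, C8-H8 has to be broken, and C4-C1 drops to a single bond. What changes in this step is this: a carbon-carbon bond forms, a carbon-hydrogen bond forms, a carbon-hydrogen bond breaks and a carbon-carbon double bond becomes a single bond; the class of this step holds steps that start from two molecules, taken from a public data set and computed anew, that share one pattern of such changes with it. The sorting looks at the changing bonds and at which of them share an atom, at nothing beyond in the molecules; the members hold up to 10 non-hydrogen atoms.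

Now look at the two molecules. One of them, `O=[CH:8]C(O)(O)O`, is an aldehyde: its carbonyl carbon C8 carries a double bond to oxygen, the aldehyde hydrogen H8, and a carbon that bears three hydroxyl groups. The other, `[CH2:4]=[CH:1]C`, is propene, whose double bond joins C1 and C4. C1 is the inner alkene carbon, with the methyl group and one hydrogen on it. C4 is the methylene end, with two hydrogens on it. At the saddle point the reacting atoms C1, C4, C8 and H8 make up a ring of four atoms. The product is a ketone: C8 now bears C4 in place of H8, next to its carbonyl oxygen and the carbon with the three hydroxyl groups; C1 is now a methylene group that carries the former H8 and the methyl group; and C4 is a methylene group between C1 and C8.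

One level throughout, B3LYP-D3(BJ)/def2-SVP, geometries and harmonic frequencies included; 298.15 K, ideal gases at 1 atm each; in this class two molecules meet at the saddle point; each barrier is taken from the separated molecules. From electronic to Gibbs free energy a barrier adds three changes: zero-point energy, thermal enthalpy, and entropy times minus the temperature. In free energy the barrier of this step reads 49.5 kcal/mol, in electronic energy 35.6 kcal/mol: they differ by the correction, +13.9 kcal/mol. The entropy term alone comes to +14.1 kcal/mol: at the saddle point two molecules move as one unit, and free motion has turned into vibration. 72 steps of the class are counted: their median correction is +12.5 kcal/mol, and four of five run from +10.0 kcal/mol to +14.5 kcal/mol; this step's correction lies inside that range. A margin of 2.5 kcal/mol around the electronic barrier plus 12.5 kcal/mol took in at least four in five of these steps: keep it for a further step. For this step the sum is 48.1 kcal/mol, the computed barrier 49.5 kcal/mol: a gap of 1.4 kcal/mol, inside the margin.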